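Which bonds does the step `FC(F)(F)[C:3]#[N+:5][S-:2].N#CC/[N:9]=[CH:1]/c1ccccc1>>N#CC[N:9]1[S:2][N:5]=[C:3](C(F)(F)F)[C@H:1]1c1ccccc1` make and change, and where does this step stand within its class?

The trifluoromethyl group sits on C3. C3 is triply bonded to N5, which bears a formal positive charge, and N5 is bonded to S2, which bears a formal negative charge. In the other molecule, C1 carries a phenyl ring and one hydrogen and is doubly bonded to N9. N9 carries a methylene group, and that methylene group bears a cyano group.

As drawn, from left to right, this step is a 1,3-dipolar cycloaddition of a nitrile sulfide to an imine. This way round is one of two ways in which these two partners could add; calculation alone does not settle which way such partners take in an experiment.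

On the product side stands one neutral molecule built on a five-membered ring, whose members in order are N9, S2, N5, C3 and C1. Two bonds are new. C3-C1 forms between the carbon that bears the trifluoromethyl group and the carbon that bears the phenyl ring. S2-N9 forms between the sulfur of the nitrile sulfide and the nitrogen of the imine. No pair of atoms bonded on the left is parted on the right. C3-N5, drawn triple on the left, stands double in the ring, and C1-N9 drops to a single bond. The formal charges on N5 and S2 are gone from the drawing. In the product, S2 has two single bonds, and N9 has three, the third being to the methylene group. C3 has the trifluoromethyl group as its neighbour outside the ring. C1 has four different neighbours, namely hydrogen, the phenyl ring, N9 and C3, and it is drawn as a stereocentre with one configuration.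

The energies are electronic, in the gas phase; one set of geometries, optimised at B3LYP-D3(BJ)/def2-SVP, serves both levels; by reaction energy is meant the difference between the separate, relaxed molecules of the two sides. This step's reaction energy is -35.8 kcal/mol at M06-2X/def2-TZVP and -41.4 kcal/mol at ωB97M-V/def2-TZVP, a shift of -5.6 kcal/mol. Among the 69 steps counted for this class, the median shift is -4.5 kcal/mol, with eight of ten between -5.3 kcal/mol and -3.7 kcal/mol; this step is not among those counted; it lies under that span. For a further step of this class, its reaction energy at M06-2X/def2-TZVP less 4.5 kcal/mol stands for the one at ωB97M-V/def2-TZVP, give or take 0.8 kcal/mol, that span's farthest reach from its median; the margin tells how well the one level can stand in for the other in this class, not how accurate either is. On this step: -35.8 kcal/mol less 4.5 kcal/mol gives -40.3 kcal/mol, against -41.4 kcal/mol at ωB97M-V/def2-TZVP; the difference, 1.1 kcal/mol, is outside the margin.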